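`Br[C:2]#[N+:4][O-:3].COC(=O)[C:1](Br)=[CH2:6]`

Let us begin with the bonds at stake, C2-C1 and O3-C6, both of them new, and read them off the reaction as drawn: `Br[C:2]#[N+:4][O-:3].COC(=O)[C:1](Br)=[CH2:6]>>COC(=O)[C@@:1]1(Br)[C:2](Br)=[N:4][O:3][CH2:6]1`. The step drawn here, read from left to right, is a 1,3-dipolar cycloaddition of a nitrile oxide to an alkene. What are the two molecules? On the left you have the nitrile oxide: C2 carries a bromine and is triple-bonded to N4, which has a formal positive charge, and N4 is bonded to O3, which has a formal negative charge. Its partner is the alkene, with a bromine and the methyl ester group on C1, while C6 is a methylene end. Which bonds form? C2-C1 joins the two carbons that carry bromine, and O3-C6 joins the oxygen to the methylene end. And what gives way? C1-C6 drops to a single bond, and C2-N4 is a double bond in the product. What do you get? You get a five-membered ring of C1, C2, N4, O3 and C6 with no formal charges. C1 is a stereocentre there, drawn with one configuration. Every barrier is taken from the separated molecules; one level serves throughout, B3LYP-D3(BJ)/def2-SVP, and the energies are electronic; no structure was relaxed in a solvent model: each such model acts on the gas-phase geometries as they are. For this step the calculation gives a barrier of 5.2 kcal/mol in the gas phase and of 6.1 kcal/mol in a conductor-like polarizable continuum model of toluene, a shift of +0.9 kcal/mol with the change of medium. With 1,540 steps of this class counted, the shifts centre on a median of +0.9 kcal/mol, with eight of ten inside +0.5 kcal/mol to +1.5 kcal/mol; this step, itself counted, lies within that span. Where a further step of this class comes in, the class's rule gives that step's barrier in the conductor-like model of toluene as the one in the gas phase plus 0.9 kcal/mol; the margin on that is 0.6 kcal/mol (so far does the span reach from its median); the margin is as wide as the shift scatters in the class and says nothing of a model's accuracy; more than half of the median shift is margin here (0.6 kcal/mol of 0.9 kcal/mol): the direction carries to a further step, the size much less so. For the step at hand, 5.2 kcal/mol plus 0.9 kcal/mol gives 6.1 kcal/mol, the very value computed in the conductor-like model of toluene, to the tenth; had nothing been added, 0.9 kcal/mol would lie between the two.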